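On seeing `C/C([CH2:4][C:6]#[N:2])=N\N` drawn beside `[C-:6]#[N+:2][CH2:4]/C(C)=N/N`, the forecaster thought of a carbon sliding sideways along a triple bond. The drawn structures show this much. The methylene carbon C4 sits between a hydrazone carbon and a cyano group made of C6 and N2. In the product the cyano group has turned round, and C4 is joined to N2 while C6 stands at the free end with a formal negative charge. The C4-C6 bond breaks and the C4-N2 bond forms, and C6 and N2 are drawn triply bonded on both sides. The three reacting atoms make a ring of three at the transition state.

The forecaster pictured that triangle as a bridged arrangement in which C4 would be partly attached to both ends of the cyano group. It reasoned that the migrating carbon would take on cationic character there, and that the cyano unit would behave like a cyanide fragment carrying negative charge. The cost of the step, in the forecaster's view, would be the cost of stretching a strong carbon-carbon single bond into a triangle of partial bonds. The forecaster thought that the neighbouring hydrazone group might hand some electron density to the migrating carbon, and that this help should count for little with a saturated methylene. On the energy balance the forecaster reasoned that the isonitrile should lie above the nitrile, so that the transition state should look like the product side. Both partial bonds were expected to be greatly stretched single bonds, and the new bond to nitrogen was expected to be the longer of the two.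

Now to the optimised structures, starting with the geometry of the triangle. The bond that has to give way starts with a C4-C6 distance of 1.47 Å at the reactant end of the path. At the top of the path the optimised structure has a C4-C6 distance of 1.88 Å at the transition state. On this distance, the forecast of 1.85 Å for C4-C6 came out 0.03 Å too short, which counts as a hit. The other side of the triangle runs from C4 to the nitrogen, and the saddle point shows a C4-N2 distance of 1.94 Å. The forecast of 1.92 Å for C4-N2 came out 0.02 Å too short, which counts as a hit. For scale, the finished isonitrile has a C4-N2 distance of 1.43 Å at the product end of the path.

Lengths are one way of reading how much bonding is left in the triangle; bond orders are another. A word on terms: by bond order is meant the Wiberg bond order in the IAO basis, by charge the IAO charge, at B3LYP-D3(BJ)/def2-SVP. The calculation assigns a bond order of 0.49 for C4-C6 at the transition state and a bond order of 0.40 for C4-N2. Set against the whole change that each bond goes through, C4-C6 stands at 55% of its change in bond order, and C4-N2 stands at 39% of its change in bond order. Pooling the two, on average the two forming and breaking bonds stand at 47% of their change in bond order. As to where the saddle point sits along the way, the blind forecast that the transition state would be late does not hold: this is a central transition state. The path itself is simple: the path has a single stage.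

What remains is the price of the shift, the figure a chemist planning such a rearrangement asks for. The convention for the energies comes in here: barriers are counted from the minimum at the reactant end of the path; unless something else is named they are given in electronic energy, in the gas phase, at ωB97M-V/def2-TZVP//B3LYP-D3(BJ)/def2-SVP. Between starting nitrile and finished isonitrile the calculation finds a reaction energy in electronic energy between the minima at the two ends of the path at ωB97M-V/def2-TZVP//B3LYP-D3(BJ)/def2-SVP in the gas phase that comes to 20.8 kcal/mol. The climb to the three-membered saddle point comes out as a barrier in electronic energy above the minimum at the reactant end of the path at ωB97M-V/def2-TZVP//B3LYP-D3(BJ)/def2-SVP in the gas phase that comes to 58.4 kcal/mol. Against that figure, the blind forecast of 58.0 kcal/mol for the barrier in electronic energy above the minimum at the reactant end of the path at ωB97M-V/def2-TZVP//B3LYP-D3(BJ)/def2-SVP in the gas phase came out 0.4 kcal/mol too low, which counts as a hit.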